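`C/[N+:5]([CH2-:9])=[CH:6]\[C:2](C)=O.C[C:3]#[C:7]CC#N`

Two bonds have to be made here, C6-C7 and C9-C3, and you can read both off the reaction as drawn: `C/[N+:5]([CH2-:9])=[CH:6]\[C:2](C)=O.C[C:3]#[C:7]CC#N>>C[N:5]1[CH2:9][C:3](C)=[C:7](CC#N)[C@@H:6]1[C:2](C)=O`. The step drawn here, read from left to right, is a 1,3-dipolar cycloaddition of an azomethine ylide to an alkyne. Nothing has to be broken outright, but the triple bond between the alkyne carbons is spent: C7-C3 drops to a double bond, while in the ylide N5-C6 drops to a single bond.

Let me walk you through the partners. What does `[CH2-:9]/[N+:5](C)=[CH:6]/[C:2](C)=O` bring? A chain of three atoms: C9 is a methylene end with a formal negative charge, N5 in the middle carries the formal positive charge and a methyl group, and C6 is joined to N5 by a double bond. C6 also holds one hydrogen and the carbonyl carbon C2, and C2 holds a methyl group and the oxygen. And `C[C:3]#[C:7]CC#N`? Its two alkyne carbons are C3, with a methyl group on it, and C7, with a methylene group that carries the cyano group.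

Which ends meet? C6 bonds to C7, and C9 bonds to C3. Now read the product, `C[C:2](=O)[C@H:6]1[C:7](CC#N)=[C:3](C)[CH2:9][N:5]1C`. It is a five-membered ring with one nitrogen in it and one carbon-carbon double bond. N5 keeps its methyl group, C6 keeps its hydrogen, C2 stays outside the ring, and C3 and C7 keep their substituents.

What remains open is what the path does between these two drawings. For the numbers, here the level is B3LYP-D3(BJ)/def2-SVP in the gas phase, energies are told in electronic energy and a barrier is measured from the complex of the two partners, save where something else is named. Bond orders are Wiberg bond orders in the IAO basis.

Put your eye on C6 and C7, and on C9 and C3. At 25% of the stretch of the path in which the bonds change, the electronic energy at B3LYP-D3(BJ)/def2-SVP in the gas phase is 11.8 kcal/mol above the complex of the two partners, with C6-C7 at 2.59 Å (bond order 0.15), C9-C3 at 2.39 Å (0.19).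

Where does the transition state lie? The transition state lies at 32% of the stretch of the path in which the bonds change. How high does it stand? The calculation finds a barrier of 12.4 kcal/mol in electronic energy above the complex of the two partners at B3LYP-D3(BJ)/def2-SVP in the gas phase. Beside it stands a barrier of 13.1 kcal/mol in electronic energy above the complex of the two partners at ωB97M-V/def2-TZVP//B3LYP-D3(BJ)/def2-SVP in the gas phase. The transition state has the s-cis shape: the non-reacting carbonyl group on C6 has its oxygen on the same side of its bond to C6 as the double bond to N5.

How far have the bonds come there? Judged by how far the bond changes have come at the transition state, 25% on average (under 40% early, over 60% late), the transition state is early; the per cent of the stretch says where it lies on the way, which is another measure. The path runs in one stage.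

Stay with C6 and C7, and with C9 and C3. At 75% of the stretch of the path in which the bonds change, the electronic energy at B3LYP-D3(BJ)/def2-SVP in the gas phase is 16.4 kcal/mol below the complex of the two partners, with C6-C7 at 2.04 Å (bond order 0.68), C9-C3 at 1.66 Å (0.88). Note that the path goes on beyond the point at 75% of that stretch: the energy there is still 39.5 kcal/mol above the minimum at the product end of the path. The step as a whole carries a -55.9 kcal/mol reaction energy in electronic energy between the minima at the two ends of the path at B3LYP-D3(BJ)/def2-SVP in the gas phase.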